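Student: When these two molecules join into a ring, what happens to the bonds along the way, and how high is the climb?

Tutor: Let us start at the reactant end, with the two molecules still whole. One partner is `C[C:8]#[N+:2][CH2-:9]`. It carries a methylene end, C9, with a formal negative charge, bonded to N2, which has a formal positive charge and is drawn with a triple bond to C8; C8 bears a methyl group. The other partner is `CO/[CH:1]=[CH:3]/[N+](=O)[O-]`, an alkene in which C1 bears the methoxy group and C3 bears the nitro group. The product is `CO[C@H:1]1[CH2:9][N:2]=[C:8](C)[C@@H:3]1[N+](=O)[O-]`. Reading it against the reactants tells us what has to happen. C9-C1 forms. C8-C3 forms as well. C3-C1, drawn double in the alkene, drops to a single bond, and N2-C8 drops from a triple to a double bond. The outcome is a five-membered ring made of four carbon atoms and one nitrogen atom, with the methoxy and nitro groups on neighbouring ring carbons.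

That leaves several things open. Do the two new bonds come in one after the other? Where on the path does the energy reach its top, and how high is that top?

Two conventions before we set out. For the bonds, bond orders are Wiberg bond orders in the IAO basis. For the energies, the level is B3LYP-D3(BJ)/def2-SVP in the gas phase and the energies are given in electronic energy, unless something else is named; a barrier is counted from the complex of the two partners.

Now look at the two pairs of carbon atoms that are to be joined, at the start of the stretch that matters. In the calculation, 1% into the stretch of the path in which the bonds change, the electronic energy at B3LYP-D3(BJ)/def2-SVP in the gas phase stands at 2.3 kcal/mol above the complex of the two partners; C8-C3 is 2.78 Å long (bond order 0.04), C9-C1 is 2.89 Å long (0.09).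

Next comes the top of the profile. Where is it? The computed path shows that the transition state comes at 36% of the stretch of the path in which the bonds change. Its height is a barrier of 4.9 kcal/mol in electronic energy above the complex of the two partners at B3LYP-D3(BJ)/def2-SVP in the gas phase. A second energy evaluation on the same geometries yields a barrier of 5.8 kcal/mol in electronic energy above the complex of the two partners at ωB97M-V/def2-TZVP//B3LYP-D3(BJ)/def2-SVP in the gas phase.

Now move past the top, toward the product end, and look again at the same two carbon-carbon contacts, at their lengths and their bond orders side by side, and at where the energy stands relative to our zero. There, 74% into the stretch of the path in which the bonds change, the electronic energy at B3LYP-D3(BJ)/def2-SVP in the gas phase stands at 18.6 kcal/mol below the complex of the two partners; C8-C3 is 2.11 Å long (bond order 0.58), C9-C1 is 1.79 Å long (0.83).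

You can set these two points beside each other yourself and see what each contact has done in between. What remains is your question about the sequence of the two new bonds, and here the analysis of the whole path speaks: along the path C9-C1 changes before C8-C3.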